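On the left of `C1CC1[C:1]([CH:6]=[CH2:7])=[CH2:3].COC(=O)C[CH:4]=[O:2]>>COC(=O)C[C@@H:4]1[CH2:7][CH:6]=[C:1](C2CC2)[CH2:3][O:2]1`, the cyclopropyl group sits on C1, the inner diene carbon that also bears the methylene end C3. C1 is joined to C6, whose neighbour C7 is the other methylene end. In the second molecule, the carbonyl carbon C4 bears a hydrogen and a methylene linked to the methyl ester group, and O2 is the carbonyl oxygen. Two bonds form, C7-C4 and C3-O2, so a ring of six atoms closes. C6-C1 rises to a double bond. C7-C6, C1-C3 and C4-O2 each drop to a single bond. As drawn, from left to right, this step is a hetero-Diels-Alder reaction of a diene with a heterodienophile.

The forecaster reasoned that the cyclopropyl group should act as a donor toward the diene and that its strongest push should be felt at C3. The forecaster judged the link from C3 to oxygen the less natural regiochemistry, and it reasoned that the transition state would get less help from the group. The ester one carbon away was expected to activate the aldehyde through induction only, so the carbonyl should be a moderate partner. For the energy of reaction, the forecaster reasoned that trading a carbon-carbon pi bond and the carbonyl pi bond for two new single bonds should release energy, but it expected less release than in an all-carbon cycloaddition. The strength of the carbonyl pi bond was thought to be the reason. The forecaster assumed that the product would keep the conjugation of the cyclopropyl group with the ring alkene and that the six-membered ring would carry no large penalty.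

For the calculated numbers, unless something else is named, barriers are counted from the separated molecules and given in electronic energy, in the gas phase, at ωB97M-V/def2-TZVP//B3LYP-D3(BJ)/def2-SVP. This step's numbers are for its exo transition state. The calculation arrives at a 24.6 kcal/mol barrier in electronic energy above the separated molecules at ωB97M-V/def2-TZVP//B3LYP-D3(BJ)/def2-SVP in the gas phase. The blind forecast of 27.0 kcal/mol for the barrier in electronic energy above the separated molecules at ωB97M-V/def2-TZVP//B3LYP-D3(BJ)/def2-SVP in the gas phase was 2.4 kcal/mol too high.

The same saddle point carries other numbers when the kind of energy changes. The first correction leads to a 27.0 kcal/mol barrier in electronic energy with zero-point energy above the separated molecules at ωB97M-V/def2-TZVP//B3LYP-D3(BJ)/def2-SVP in the gas phase. The enthalpy of activation is the enthalpy difference between the transition state and its starting point: electronic energy plus zero-point and thermal energy, with the pressure-volume term. For this quantity the calculation has a 25.9 kcal/mol barrier in enthalpy above the separated molecules at ωB97M-V/def2-TZVP//B3LYP-D3(BJ)/def2-SVP in the gas phase. The next kind brings a 40.9 kcal/mol barrier in free energy (harmonic, 1 atm) above the separated molecules at ωB97M-V/def2-TZVP//B3LYP-D3(BJ)/def2-SVP in the gas phase. A different treatment of the soft vibrations yields a 41.5 kcal/mol barrier in free energy (low modes after Grimme, 1 atm) above the separated molecules at ωB97M-V/def2-TZVP//B3LYP-D3(BJ)/def2-SVP in the gas phase. A change of standard state then gives a 39.0 kcal/mol barrier in free energy (harmonic, 1 M) above the separated molecules at ωB97M-V/def2-TZVP//B3LYP-D3(BJ)/def2-SVP in the gas phase. With both changes, the figure is a 39.6 kcal/mol barrier in free energy (low modes after Grimme, 1 M) above the separated molecules at ωB97M-V/def2-TZVP//B3LYP-D3(BJ)/def2-SVP in the gas phase.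

The zero of the count is a choice of its own. The second possible zero yields a 26.5 kcal/mol barrier in electronic energy above the complex of the two partners at ωB97M-V/def2-TZVP//B3LYP-D3(BJ)/def2-SVP in the gas phase. From that same zero the calculation also has a 29.9 kcal/mol barrier in free energy (low modes after Grimme, 1 atm) above the complex of the two partners at ωB97M-V/def2-TZVP//B3LYP-D3(BJ)/def2-SVP in the gas phase.

The step leads on to the ring. It has a reaction energy that comes to -30.6 kcal/mol in electronic energy between the separate, relaxed molecules of the two sides at ωB97M-V/def2-TZVP//B3LYP-D3(BJ)/def2-SVP in the gas phase. The blind forecast of -17.0 kcal/mol for the reaction energy in electronic energy between the separate, relaxed molecules of the two sides at ωB97M-V/def2-TZVP//B3LYP-D3(BJ)/def2-SVP in the gas phase was 13.6 kcal/mol too high. The path shows a reaction energy that comes to -26.8 kcal/mol in electronic energy between the minima at the two ends of the path at ωB97M-V/def2-TZVP//B3LYP-D3(BJ)/def2-SVP in the gas phase. The geometry method gives a reaction energy that comes to -24.3 kcal/mol in electronic energy between the minima at the two ends of the path at B3LYP-D3(BJ)/def2-SVP in the gas phase.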